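`O=C(C)NC[C@@H]1OC(=O)N(C1)c1cc(F)c(cc1)N1CCN(C(C(=O)/[CH:1]=[CH:4]/c2occc2)=O)CC1.[cH:7]1[cH:3][cH:2]o[cH:5]1`

Exam question: for the step drawn below, name the bonds that change, describe the transition state and give the barrier. Of C4-C5 and C1-C2, which is the shorter at the transition state? The step as drawn is `O=C(C)NC[C@@H]1OC(=O)N(C1)c1cc(F)c(cc1)N1CCN(C(C(=O)/[CH:1]=[CH:4]/c2occc2)=O)CC1.[cH:7]1[cH:3][cH:2]o[cH:5]1>>c1(ccc(N2C[C@@H](OC2=O)CNC(C)=O)cc1F)N1CCN(C(C([C@H:1]2[C@H:2]3O[C@H:5]([CH:7]=[CH:3]3)[C@@H:4]2c2ccco2)=O)=O)CC1`. This is a Diels-Alder reaction.

The substrate holds a carbon-carbon double bond between C1 and C4. C1 bears a carbonyl group, and that carbonyl carbon is joined to a second carbonyl group, an amide on a piperazine nitrogen. C4 bears a furan ring of its own. The furan is the other reactant: its oxygen is bonded to C2 and C5, C5 is bonded to C7, C7 to C3 and C3 to C2.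

Comparing the drawn structures, C4-C5 forms and C1-C2 forms. C1-C4 turns into a single bond. C5-C7 and C3-C2 drop to single bonds, and C7-C3 becomes a double bond. In the product the oxygen bridges C2 and C5.

The two ends of the double bond carry different groups: the carbonyl group on C1, the furan ring on C4. Do C4-C5 and C1-C2 have the same length at the transition state? What bond orders do they show there? A neural network potential named OrbMol v2 produced both geometries and energies. The potential was built to copy ωB97M-V with def2-TZVPD. A small network trained on similar steps at the potential's target DFT level corrected both geometries and energies.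

Of the new bonds, C4-C5 in the transition state, 1.98 Å, is shorter than C1-C2, 2.24 Å. For comparison, the computation shows C4-C5 at 1.57 Å at the end of the path and C1-C2 measuring 1.58 Å in the path's last minimum.

Next the bonding: bond orders (Wiberg) and charges were taken from GFN2-xTB. The new bonds have a C4-C5 bond order of 0.44 in the transition state and a C1-C2 bond order of 0.28. The double bond of the substrate shows a C1-C4 bond order of 1.33. The furan ring shows a C5-C7 bond order of 1.25, a C7-C3 bond order of 1.57 and a C3-C2 bond order of 1.31.

Which partner gives up charge? The furan has given up electron density at the saddle point, and the substrate has taken up electron density at the saddle point.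

How high is the barrier, and where does the step come out? For the energies, the measure is gas-phase electronic energy, from the complex of the two partners. The calculation gives a barrier that comes to 24.9 kcal/mol. Beside it stands a -1.9 kcal/mol reaction energy from start to end of the path. A single arrangement and conformer of the partners was followed, and a lower one may exist.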